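`COC[N:3]=[N+:4]=[N-:1].CS(=O)(=O)[C:9]#[N:7]`

Let us begin with what stays put on the board. Both reactions use one partner, `CS(=O)(=O)[C:9]#[N:7]`, with its methylsulfonyl group on C9 and its cyano group running from C9 to N7. Both also make the same two new bonds: N3-C9 forms and N1-N7 forms. Here is the methoxymethyl case as drawn: `COC[N:3]=[N+:4]=[N-:1].CS(=O)(=O)[C:9]#[N:7]>>COC[n:3]1[n:4][n:1][n:7][c:9]1S(C)(=O)=O`. The product carries a five-membered ring of four nitrogens and one carbon, and the methylsulfonyl group stays on that carbon.

One thing changes, and that is the group on N3. The methoxymethyl group of `COC[N:3]=[N+:4]=[N-:1]` gives way to the pentafluorophenyl group of `[N-:1]=[N+:4]=[N:3]c1c(F)c(F)c(F)c(F)c1F`. The change therefore sits directly on a reacting atom, one that gains a bond to C9, with N4 between it and N1. We have three questions to write up. What does the swap do to the barrier? What happens at N3-C9, the bond on the changed atom? And what happens at N1-N7, at the other end of the azide?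

Before we write any energy, here is our convention: the setting, unless another is named: electronic energy, ωB97M-V/def2-TZVP//B3LYP-D3(BJ)/def2-SVP, the gas phase, with a barrier measured from the separated molecules. Now the barrier itself. In the calculation, going from the pentafluorophenyl member to the methoxymethyl member lowers the barrier in electronic energy above the separated molecules at ωB97M-V/def2-TZVP//B3LYP-D3(BJ)/def2-SVP in the gas phase by 2.0 kcal/mol, from 15.8 kcal/mol to 13.8 kcal/mol.

We need a convention for the bonds too: the bond orders are of Wiberg's kind, in the IAO basis, at B3LYP-D3(BJ)/def2-SVP. We look at both saddle points now, and the transition state is early in both members. We start with the bond on the changed atom. The optimised structures have 1.84 Å for N3-C9 and 2.35 Å for N1-N7 at the transition state of the methoxymethyl member, alongside 1.86 Å for N3-C9 and 2.27 Å for N1-N7 at the transition state of the pentafluorophenyl member. Setting the two members next to each other, the two members are about the same in the N3-C9 distance and the mean share of their change in bond order that the two forming bonds have made, all at the transition state. Then we turn to N1-N7, at the other end of the azide, where N1-N7 at the transition state of the methoxymethyl member, 2.35 Å, is longer than that bond at the transition state of the pentafluorophenyl member, 2.27 Å.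

How evenly do the two new bonds change? The synchronicity at the transition state of the methoxymethyl member, 0.69, is smaller than that at the transition state of the pentafluorophenyl member, 0.76. Where does each step end, once the ring is closed? The reaction energy in electronic energy between the separate, relaxed molecules of the two sides at ωB97M-V/def2-TZVP//B3LYP-D3(BJ)/def2-SVP in the gas phase for the methoxymethyl member, -40.4 kcal/mol, is lower than that for the pentafluorophenyl member, -36.5 kcal/mol. We take one more look at the pair of barriers: the barrier in electronic energy above the separated molecules at B3LYP-D3(BJ)/def2-SVP in the gas phase for the pentafluorophenyl member, 8.6 kcal/mol, is higher than that for the methoxymethyl member, 5.1 kcal/mol.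

Does the N1-N7 distance at the transition state go along with the barrier in this pair?

In this pair the lower barrier in electronic energy above the separated molecules at ωB97M-V/def2-TZVP//B3LYP-D3(BJ)/def2-SVP in the gas phase goes with the longer N1-N7 distance at the transition state.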